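What does this step make of its two molecules, and what can be said of its reaction energy?

Start with what the drawing puts at the reacting atoms: `[cH:3]1[cH:7][n:4][n:8][cH:2][n:11]1.C/[CH:6]=[CH:9]/[N+](=O)[O-]>>C[C@H:6]1[C@H:2]2[N:8]=[N:4][C@H:7]([CH:3]=[N:11]2)[C@@H:9]1[N+](=O)[O-]`. The step drawn here, read from left to right, is a Diels-Alder reaction of an azine with an alkene or allene.

The azine `[cH:3]1[cH:7][n:4][n:8][cH:2][n:11]1` is a six-membered ring of three carbon and three nitrogen atoms. Its reacting atoms are C2 and C7, which stand opposite each other in the ring, and each carries one hydrogen and no other group. On one side of the ring, the nitrogen pair N4 and N8 lies between them; on the other side lie C3 and N11. The alkene `C/[CH:6]=[CH:9]/[N+](=O)[O-]` has a methyl group on C6 and a nitro group on C9, drawn trans across the C9-C6 double bond.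

Two new bonds form, C7-C9 and C2-C6: the nitro-bearing carbon is joined to C7 and the methyl-bearing carbon to C2. No bond breaks as drawn. C9-C6 drops to a single bond. N4-N8 rises to a double bond, and so does C3-N11. C7-N4, N8-C2, C3-C7 and C2-N11 each drop to a single bond. The product `C[C@H:6]1[C@@H:2]2[N:11]=[CH:3][C@@H:7]([N:4]=[N:8]2)[C@@H:9]1[N+](=O)[O-]` is bicyclic, with C2 and C7 as bridgeheads linked by three bridges of two atoms each: N4 and N8, C3 and N11, C9 and C6. C2, C6, C7 and C9 are stereocentres in the drawing of the product.

Throughout this class two molecules become one; for both reaction energies the reactant side's energy is taken off the product side's: a difference between the separate, relaxed molecules of the two sides; energies, geometries and harmonic frequencies alike come from B3LYP-D3(BJ)/def2-SVP, gas phase; 298.15 K, every species an ideal gas at 1 atm. In electronic energy the reaction energy is -13.6 kcal/mol, in free energy 4.4 kcal/mol: this step's correction comes to +18.0 kcal/mol. Two molecules end as one, so free motion has turned into vibration: the entropy term alone comes to +15.0 kcal/mol; the remaining +3.0 kcal/mol of the correction comes from zero-point energy and thermal enthalpy. For the 22,021 computed steps of whatever class in which two molecules become one, the largest with 28 non-hydrogen atoms, +18.1 kcal/mol is the median correction, and from +16.1 kcal/mol to +19.7 kcal/mol lie four in five; a step of an unknown class can go by this: add 18.1 kcal/mol to its electronic reaction energy, give or take 2.0 kcal/mol. That count is mostly of cycloadditions, though, and a whole class of any kind can lie outside its margin, often at about 15 kcal/mol. In this class by itself 586 steps are counted: a median correction of +18.7 kcal/mol, with four in five from +17.4 kcal/mol to +20.2 kcal/mol; the step told here stands inside that range. The reaction energy in free energy of a further step of this class is estimated by its electronic reaction energy plus 18.7 kcal/mol, the margin being 1.5 kcal/mol, that range's farthest reach from its median; such a margin covers the correction alone and says nothing of how accurate either reaction energy is. For this step the coarser estimate is 4.5 kcal/mol, the computed value 4.4 kcal/mol: 0.1 kcal/mol away, inside the coarser rule's margin of 2.0 kcal/mol. With the class known, -13.6 kcal/mol plus 18.7 kcal/mol comes to 5.1 kcal/mol, which leaves 0.7 kcal/mol to the computed 4.4 kcal/mol, inside the class's margin of 1.5 kcal/mol; here the coarser rule comes nearer.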